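Look at the two reactants as drawn, `C[SiH:5](C)[O:7]/[CH:2]=[CH:9]\[CH:1]=[N:3]\C1CC1` and `C/[N:3]=[CH:1]/[CH:9]=[CH:2]\[O:7][SiH:5](C)C`. Both carry a silicon atom, Si5, with two methyl groups and a hydrogen on it, and Si5 is bonded to O7. From O7 a chain runs through C2, C9 and C1 to the imine nitrogen N3. What does the reaction do to that chain? You can read it off the products, `C[SiH:5](C)[N:3](/[CH:1]=[CH:9]\[CH:2]=[O:7])C1CC1` and `C[N:3](/[CH:1]=[CH:9]\[CH:2]=[O:7])[SiH:5](C)C`: the silicon leaves O7 and ends up on N3. So N3-Si5 forms and O7-Si5 breaks, C2-O7 rises to a double bond, C1-C9 rises to a double bond, N3-C1 drops to a single bond and C9-C2 drops to a single bond.

Where does the one change sit? Right on N3, the atom that gains the bond to silicon: the cyclopropyl member has a cyclopropyl group there, the methyl member a methyl group.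

What should such a change do? The forecaster reasoned that a methyl group would leave the nitrogen lone pair available for attack on Si5. It argued that a cyclopropyl group would take up more room near that lone pair. It thought that the cyclopropyl carbon would pull electron density from N3 and make the lone pair less available. The forecaster reasoned that conjugation of the cyclopropyl group with the imine would stabilize the reactant and would be partly lost at the transition state. The forecaster concluded that the methyl member would have the lower barrier. The forecaster guessed a size for the gap as well.

Before any number, a word on the energies: unless something else is named, an energy here is an electronic energy at ωB97M-V/def2-TZVP on geometries from B3LYP-D3(BJ)/def2-SVP in the gas phase, and a barrier is counted from the reactant at its lowest located minimum. The blind forecast that the methyl member would have the lower barrier holds: the barrier in electronic energy above the reactant at its lowest located minimum at ωB97M-V/def2-TZVP//B3LYP-D3(BJ)/def2-SVP in the gas phase for the methyl member, 3.6 kcal/mol, is lower than that for the cyclopropyl member, 8.0 kcal/mol. How far apart do the two barriers stand? In the calculation, the barrier in electronic energy above the reactant at its lowest located minimum at ωB97M-V/def2-TZVP//B3LYP-D3(BJ)/def2-SVP in the gas phase of the methyl member lies 4.4 kcal/mol below that of the cyclopropyl member. On the width of that gap, the blind forecast of 1.5 kcal/mol for the gap by which the methyl member would lie below the other, both barriers taken in electronic energy above the reactant at its lowest located minimum at ωB97M-V/def2-TZVP//B3LYP-D3(BJ)/def2-SVP in the gas phase, came out 2.9 kcal/mol too small.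

Now compare the two optimised transition states, one bond at a time. The group stands on N3. The next bond to ask about is N3-Si5. How long is it in each member? N3-Si5 at the transition state of the methyl member, 2.04 Å, is shorter than that bond at the transition state of the cyclopropyl member, 2.08 Å. For how far a bond has come, note that bond orders are Wiberg bond orders in the IAO basis, at B3LYP-D3(BJ)/def2-SVP. The share of its change in bond order that N3-Si5 has made at the transition state of the cyclopropyl member, 56%, is smaller than that at the transition state of the methyl member, 62%.

Now take the bond that breaks, O7-Si5. How long is it at each transition state? O7-Si5 at the transition state of the cyclopropyl member, 1.85 Å, and that bond at the transition state of the methyl member, 1.86 Å, are about the same. And its share of the change? O7-Si5 has covered 32% of the way to its product bond order at the transition state of the cyclopropyl member, and O7-Si5 has covered 37% of the way to its product bond order at the transition state of the methyl member.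

Which of the two bonds stands further along within each member? At the transition state of the cyclopropyl member, O7-Si5 is less advanced than N3-Si5. At the transition state of the methyl member, O7-Si5 is less advanced than N3-Si5. And where on the path do these saddle points stand? The transition state is central in both members.

Where does the step end? The reaction energy in electronic energy between the separate, relaxed molecules of the two sides at ωB97M-V/def2-TZVP//B3LYP-D3(BJ)/def2-SVP in the gas phase for the methyl member, 0.0 kcal/mol, is lower than that for the cyclopropyl member, 2.6 kcal/mol.

One more pair of barriers remains, from the geometry calculation itself. The barrier in electronic energy above the reactant at its lowest located minimum at B3LYP-D3(BJ)/def2-SVP in the gas phase for the cyclopropyl member, 6.0 kcal/mol, is higher than that for the methyl member, 3.6 kcal/mol.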